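On the left of `[cH:1]1[cH:7][n:2][n:3][cH:4][n:9]1.CCS[CH:5]=[CH2:8]>>CCS[C@@H:5]1[C@@H:4]2[N:3]=[N:2][C@@H:7]([CH:1]=[N:9]2)[CH2:8]1`, C4 stands between the ring nitrogens N3 and N9, C7 stands between N2 and C1, and an ethylthio group sits on C5 of the alkene, next to its methylene end C8. As drawn, from left to right, this step is a Diels-Alder reaction of an azine with an alkene. The azine `[cH:1]1[cH:7][n:2][n:3][cH:4][n:9]1` is a six-membered ring of three carbons and three nitrogens, two of the nitrogens being adjacent. C4, C7 and C5 each carry one hydrogen, and C8 carries two. Two bonds form: the sulfur-bearing C5 bonds to C4, the carbon flanked by two nitrogens, and the methylene end C8 bonds to C7. The double bond of the alkene `[CH2:8]=[CH:5]SCC` is gone, as C8-C5 drops to a single bond. In the azine ring, N2-N3 rises to a double bond and C1-N9 rises to a double bond, while C7-N2, N3-C4, C1-C7 and C4-N9 each drop to a single bond. The product `CCS[C@H:5]1[CH2:8][C@@H:7]2[CH:1]=[N:9][C@H:4]1[N:3]=[N:2]2` is a bicyclic compound whose bridgehead carbons C4 and C7 are linked by three two-atom bridges: N3 with N2, N9 with C1, and C5 with C8. C4, C5 and C7 are drawn as stereocentres. By reaction energy is meant the difference between the separate, relaxed molecules of the two sides; the comparison is of electronic energies in the gas phase; the two levels differ in how the energy is computed, not in the structures: the geometries are those of B3LYP-D3(BJ)/def2-SVP. At B3LYP/def2-SVP this step's reaction energy is -4.0 kcal/mol; at B3LYP-D3(BJ)/def2-SVP it is -13.6 kcal/mol: the reaction energy shifts by -9.6 kcal/mol. In this class, with 586 steps counted, the same change of level shifts the reaction energy by -10.4 kcal/mol in the median, by -12.3 kcal/mol to -8.6 kcal/mol in eight of ten; this step is among those counted and lies inside that span. On a further step of the class, the class's rule gives that step's reaction energy at B3LYP-D3(BJ)/def2-SVP as the one at B3LYP/def2-SVP less 10.4 kcal/mol, allowing 1.9 kcal/mol, as far as that span reaches from the median; the margin is on the shift between the two levels alone, not on how accurate either level is. Applied to this step, the rule turns -4.0 kcal/mol into -14.4 kcal/mol (less 10.4 kcal/mol); at B3LYP-D3(BJ)/def2-SVP the calculation gives -13.6 kcal/mol; the difference, 0.8 kcal/mol, is inside the margin.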